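`C=CO[C@H:2]([C:11]#[CH:7])[O:1][c:13]1[cH:8][cH:12][cH:5][cH:6][cH:10]1`

The carbon C2 of the reactant carries one hydrogen and three groups: a vinyloxy group, an ethynyl group made up of C11 and its terminal carbon C7, and the phenoxy oxygen O1. O1 is bonded to the phenyl carbon C13, and the two ortho positions of that ring, C8 and C10, each bear a hydrogen. Walking from C8 through C13, O1, C2 and C11 ends at C7, a chain of six atoms whose two ends are the ortho carbon and the alkyne terminus. Drawn in full, the step is `C=CO[C@H:2]([C:11]#[CH:7])[O:1][c:13]1[cH:8][cH:12][cH:5][cH:6][cH:10]1>>C=CO[CH:2]=[C:11]=[CH:7][C@H:8]1[C:13](=[O:1])[CH:10]=[CH:6][CH:5]=[CH:12]1`. On the product side those two ends are bonded: C8-C7 forms, and O1-C2 breaks. One bond forms and one breaks; every other change is one of bond order. At the oxygen end, C13-O1 rises to a double bond, so O1 is now a ketone oxygen on the ring. Along the three-carbon unit, C2-C11 rises to a double bond and C11-C7 drops to a double bond, so that C2, C11 and C7 make an allene that keeps the vinyloxy group on C2. In the ring, C8-C13, C8-C12, C13-C10 and C5-C6 drop to single bonds and C12-C5 and C6-C10 rise to double bonds. C8 now carries its hydrogen, C7 and two ring neighbours, so the six-membered carbon ring of the product is a cyclohexadienone with a saturated carbon next to the ketone. The stereocentre drawn at C2 in the reactant is gone, and the one drawn in the product stands at C8. At the saddle point the six atoms O1, C2, C11, C7, C8 and C13 form a ring, and the other bonds that change, C8-C12, C13-C10, C12-C5, C5-C6 and C6-C10, lie outside it. What does this reorganisation of ten atoms cost? Energies are electronic, at B3LYP-D3(BJ)/def2-SVP; the barrier is counted from the minimum at the reactant end of the path; each number in a solvent rests on single points at the gas-phase geometries and is set against the gas phase; 0.5 kcal/mol or less counts as about the same. The calculation finds for this step a barrier of 33.0 kcal/mol in the gas phase. In the conductor-like model acetonitrile lowers the barrier by 0.5 kcal/mol and toluene lowers it by 0.2 kcal/mol: both count as about the same as in the gas phase. In SMD acetonitrile lowers the barrier by 0.4 kcal/mol and toluene lowers it by 0.4 kcal/mol: both count as about the same as in the gas phase. The conductor-like model and SMD lie within 0.5 kcal/mol of each other in the barrier, for each solvent. By charge is meant the IAO charge. The labelled atoms are, as drawn, the six ring carbons C5, C6, C8, C10, C12 and C13, the oxygen O1, and the chain carbons C2, C11 and C7, and the bonds that change at them are C8-C7, O1-C2, C13-O1, C2-C11, C8-C13, C11-C7, C8-C12, C13-C10, C12-C5, C5-C6 and C6-C10. At the transition state the labelled atoms bear 0.14 e more charge, signs aside, than at the reactant end of the path. Take 100 steps computed alike whose labelled atoms bear over 0.10 e more charge, signs aside, at the transition state: acetonitrile in the conductor-like model lowers the barrier in 64 of them, leaves it about the same in 20 and raises it in 16; this step is among the 20 with about the same barrier; in SMD acetonitrile leaves this step's barrier about the same. With the geometries unchanged, a better level, ωB97M-V/def2-TZVP, gives this step a gas-phase barrier of 41.5 kcal/mol.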